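In this case the forecaster could see the structures, the bonds that change and the question asked; it could see no computed number. The step as drawn is `[O-:5][C@@:4](C[C@@](C1CC1)(CCO)O)(OCC(F)(F)F)[NH+:9]1CCCC1.c1c[c:7]([nH:2]cc1)=[O:11]>>C(C[C@](C[C@@:4](OCC(F)(F)F)([OH:5])[N:9]1CCCC1)(O)C1CC1)O.[n:2]1cccc[c:7]1[OH:11]`. The step is a proton relay via 2-pyridone which converts a zwitterionic tetrahedral adduct into the neutral one. In the substrate, C4 bears O5, which carries a formal negative charge, and also a trifluoroethoxy group and N9, a ring nitrogen with a formal positive charge and the proton H9. In the pyridone, N2 bears H2 and C7 bears O11. Two bonds form, O5-H2 and H9-O11, and two break, N9-H9 and N2-H2.

The forecaster reasoned that the charge-separated substrate would be a very poor species. It judged the alkoxide at O5 a strong base and the ammonium proton H9 very acidic. The forecaster thought the pyridone would bridge the two poles with little heavy-atom motion. The forecaster reasoned that neutralizing the charges would release a great deal of energy, and the cost of tautomerizing the pyridone should be small by comparison. The forecaster concluded that the step should be strongly downhill. The transition state should then come early, and the barrier should be small. Zero-point and thermal corrections were expected to shave the barrier further.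

The two proton transfers were expected to be uneven. The forecaster reasoned that the alkoxide would be the strongest driving partner. H2 should therefore move first, with N2-H2 clearly stretched at the transition state. O11 should gain basicity as the ring loses H2, but H9 should lag and stay mostly on N9. The forecaster pictured H9-O11 as an open contact there.

The source of the energies and geometries is OrbMol v2, which is a neural network potential. Throughout, counting starts at the reactant-side minimum, in gas-phase free energy (298 K, 1 atm, low modes after Grimme), unless noted; at the reactant end the molecules lie together as one complex. This step has a barrier of 1.5 kcal/mol. The blind guess of 3.0 kcal/mol for the barrier lies 1.5 kcal/mol over the calculated value. For the step as a whole there is a reaction energy of -1.2 kcal/mol, from start to end of the path, the products lying together as one complex. At this level, and counted from complex to complex, the step is less downhill than the forecaster expected. The path was followed from one initial conformer.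

The geometries come next, beginning with the two outer pictures. The reactant has an N9-H9 length of 1.04 Å in the path's first minimum and N2-H2 at 1.05 Å in the path's first minimum. The product has O5-H2 at 0.99 Å at the path's product end and H9-O11 at 1.01 Å in the path's last minimum.

The transition state stands between these two pictures. Here, the Wiberg bond orders were taken from GFN2-xTB. For the two bonds that form, the computation yields a bond order of 0.51 for O5-H2 at the saddle and a bond order of 0.22 for H9-O11. The two bonds that break show a bond order of 0.67 for N9-H9 and a bond order of 0.36 for N2-H2. The two carbon-oxygen bonds at the reacting sites show a bond order of 1.13 for O5-C4 and a bond order of 1.38 for O11-C7.

The optimised saddle point has O5-H2 of length 1.15 Å at the transition state and N9-H9 at 1.11 Å at the transition state. On the pyridone's side, the structure has an N2-H2 length of 1.36 Å at the saddle. The forecast of 1.22 Å for N2-H2 is 0.14 Å shorter than the calculated value. The remaining distance in this structure is H9-O11 at 1.45 Å in the transition structure. The guess of 1.45 Å for H9-O11 is exactly the calculated value. The potential stands in for ωB97M-V with def2-TZVPD. The energy of the saddle point was lowered by three tenths of a kcal/mol, to match DFT on like steps.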